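`[H]/[O+:5]=[C-:4]/[C:8](=C)/[C:1](C)=N/C`

In the drawn reactant, C4 has two neighbours and no hydrogen: it carries a formal negative charge and a double bond to O5, and O5 carries one hydrogen and a formal positive charge. Next to C4 stands C8, which bears a terminal methylene group by a double bond and is joined by a single bond to C1. C1 bears a methyl group and a double bond to a nitrogen that carries a second methyl group. The reaction as drawn is `[H]/[O+:5]=[C-:4]/[C:8](=C)/[C:1](C)=N/C>>C=[C:8]=[C:4]([OH:5])/[C:1](C)=N/C`. This step is classed by the bonds that change in it: a carbon-carbon bond forms, a carbon-carbon bond breaks, a carbon-carbon single bond becomes a double bond and a carbon-oxygen double bond becomes a single bond; the other members are steps that start from one molecule, taken from a public data set and computed anew, that share this pattern. Of a structure only the changing bonds, and which of them have an atom in common, decide on membership; 10 non-hydrogen atoms is the largest member's size. The carbon that moves is C1, with its methyl group and its imine nitrogen: the C1-C8 bond breaks and the new C4-C1 bond forms, so C1 passes from one carbon to its neighbour. In the same step, C4-O5 drops to a single bond and C4-C8 rises to a double bond. At the saddle point C1, C4 and C8 form a ring of three atoms, and O5 lies outside it. The product is a neutral molecule with no formal charges: C8 now bears two double bonds, one to the methylene carbon and one to C4, and C4 bears a hydroxyl group on O5 and the imine carbon C1. Electronic energies in the gas phase, barriers from the minimum at the reactant end of the path; both levels on geometries from B3LYP-D3(BJ)/def2-SVP. This step's barrier reads 23.6 kcal/mol at M06-2X/def2-TZVP and 26.2 kcal/mol at ωB97M-V/def2-TZVP, a move by +2.6 kcal/mol. Over 62 steps of the class, computed alike, that change has a median of +1.8 kcal/mol; its middle eight tenths run from +1.2 kcal/mol to +3.1 kcal/mol: this step lies inside that span. Take the barrier at M06-2X/def2-TZVP of a next step computed alike and add the median of its class; the barrier at ωB97M-V/def2-TZVP should lie within 1.3 kcal/mol of that: it held in eight of ten or more of these steps. With nothing added this step's barriers at M06-2X/def2-TZVP and at ωB97M-V/def2-TZVP lie 2.6 kcal/mol apart; once the median is added the distance is 0.8 kcal/mol (the sum: 25.4 kcal/mol): within the allowance. The 62 steps counted include this step.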